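Let us put the step on the board and stand back for a moment: `C1C[CH:2]([C:5](=[O:1])[N-:3][Br:9])C1>>C1C[CH:2]([N:3]=[C:5]=[O:1])C1.[Br-:9]`. The forecaster pictured C2 sliding from C5 over to N3 as the bromine left that same nitrogen.

Before we follow that thought, let us read the drawing slowly. On the left stands a ring of four carbons with a single side chain. C2 is bonded to C5, C5 carries O1 and N3, and N3 carries Br9 and the formal negative charge. On the right, C2 is bonded to N3, the chain of N3, C5 and O1 is drawn with two double bonds, and the bromine stands alone as an anion. So one bond forms and two break: C2-N3 forms, while C2-C5 and N3-Br9 break. C5-N3 rises to a double bond.

The step drawn here, read from left to right, is a Hofmann rearrangement of an N-haloamide anion to an isocyanate and a halide ion.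

Now back to the forecaster, and to the height of the climb. The forecaster reasoned that a secondary carbon would migrate readily. It judged that the four-membered ring would only ride along. The forecaster expected bromide to be an excellent leaving group. It assumed that the surrounding medium would stabilise the departing anion. The forecaster inferred a figure for the barrier from these points.

Then the shape of the saddle point. The forecaster pictured a bridged transition state with C2 partly bonded to both C5 and N3. It expected N3-Br9 to be substantially stretched and still short of complete departure. The forecaster judged bond making and bond breaking to be balanced, and it concluded that the transition state would be central.

That is the reasoning on the board. Now we let the calculation speak, and we begin with the geometry, one bond at a time.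

We take the forming bond to begin with, and the optimised structure has C2-N3 at 2.09 Å at the transition state. The forecast of 2.05 Å for C2-N3 was 0.04 Å too short, which counts as a hit. The finished bond stands at the other end, with C2-N3 at 1.43 Å at the product end of the path.

Now we move over to the bromine. The bond to it starts with N3-Br9 at 1.97 Å at the reactant end of the path and reaches N3-Br9 at 2.62 Å at the transition state. The forecast of 2.40 Å for N3-Br9 was 0.22 Å too short.

One breaking bond remains on the board. The carbon-carbon bond runs from C2-C5 at 1.53 Å at the reactant end of the path to C2-C5 at 1.72 Å at the transition state.

Lengths tell us where the atoms are, and we also want to know how far each bond has come. We fix our terms here: by bond order is meant the Wiberg bond order in the IAO basis, by charge the IAO charge, at B3LYP-D3(BJ)/ma-def2-SVP (with p functions on hydrogen). The three bonds named in the drawing carry a bond order of 0.25 for C2-N3 at the transition state, a bond order of 0.58 for C2-C5 and a bond order of 0.28 for N3-Br9. Around C5 the computed pair reads a bond order of 1.75 for C5-N3 and a bond order of 1.58 for O1-C5. The bond order of N3-Br9 at the transition state, 0.28, is smaller than that of C2-C5, 0.58.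

Let us follow the charge as well, atom by atom. The bromine goes from -0.12 e on Br9 at the reactant end of the path to -0.75 e on Br9 at the transition state. On the nitrogen we write -0.58 e on N3 at the reactant end of the path and then -0.36 e on N3 at the transition state. The migrating carbon has -0.13 e on C2 at the reactant end of the path and then -0.05 e on C2 at the transition state. Its old partner has 0.37 e on C5 at the reactant end of the path and then 0.42 e on C5 at the transition state.

How far along is each bond, then? C2-N3 has made 24% of its change in bond order. Next on the board, C2-C5 has made 38% of its change in bond order. Turning to the bromine, N3-Br9 has made 69% of its change in bond order. Setting these side by side, at the transition state, C2-N3 is less advanced than N3-Br9. The same comparison with the breaking carbon bond reads this way: at the transition state, C2-C5 is less advanced than N3-Br9. Along the path itself, along the path N3-Br9 changes before C2-N3. Bond breaking thus runs ahead of bond making, whereas the forecaster had judged the two to be balanced. The three forming and breaking bonds have made 44% of their change in bond order on average at the transition state. The path runs in one stage. The blind forecast that the transition state would be central holds: the saddle point is central.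

That leaves the energies, which we have kept for the end of the board. What follows is free energy (low modes after Grimme, 1 M) at ωB97M-V/def2-TZVP on geometries from B3LYP-D3(BJ)/ma-def2-SVP (with p functions on hydrogen) in a conductor-like polarizable continuum model of water wherever nothing else is named, with each barrier counted from the reactant at its lowest located minimum; the geometries were optimised in that medium too.

Let us ask what the medium does to the climb. Going from the gas phase to a conductor-like polarizable continuum model of water at B3LYP-D3(BJ)/ma-def2-SVP (with p functions on hydrogen), both on the geometries optimised in a conductor-like polarizable continuum model of water, in electronic energy, lowers the barrier, counted from the reactant at its lowest located minimum, by 5.4 kcal/mol. We write a second medium next to it: going from the gas phase to a conductor-like polarizable continuum model of acetonitrile at B3LYP-D3(BJ)/ma-def2-SVP (with p functions on hydrogen), both on the geometries optimised in a conductor-like polarizable continuum model of water, in electronic energy, lowers the barrier, counted from the reactant at its lowest located minimum, by 5.3 kcal/mol. A third goes beneath them: going from the gas phase to a conductor-like polarizable continuum model of dichloromethane at B3LYP-D3(BJ)/ma-def2-SVP (with p functions on hydrogen), both on the geometries optimised in a conductor-like polarizable continuum model of water, in electronic energy, lowers the barrier, counted from the reactant at its lowest located minimum, by 4.5 kcal/mol.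

The step as a whole comes with a reaction energy in free energy (low modes after Grimme, 1 M) between the separate, relaxed molecules of the two sides at ωB97M-V/def2-TZVP//B3LYP-D3(BJ)/ma-def2-SVP (with p functions on hydrogen) in a conductor-like polarizable continuum model of water that comes to -45.6 kcal/mol.

Now the climb itself, across the functionals we have. Keeping the structures of the saddle point and of the minima on both sides as B3LYP-D3(BJ)/ma-def2-SVP (with p functions on hydrogen) gave them, the barrier in free energy (low modes after Grimme, 1 M) above the reactant at its lowest located minimum in a conductor-like polarizable continuum model of water is 12.0 kcal/mol at B3LYP-D3(BJ)/ma-def2-SVP (with p functions on hydrogen), 14.8 kcal/mol at M06-2X/def2-TZVP, 13.8 kcal/mol at PBE0-D3(BJ)/def2-TZVP, 14.7 kcal/mol at ωB97X-D/def2-TZVP and 15.4 kcal/mol at ωB97M-V/def2-TZVP. The blind forecast of 20.0 kcal/mol for the barrier in free energy (low modes after Grimme, 1 M) above the reactant at its lowest located minimum at ωB97M-V/def2-TZVP//B3LYP-D3(BJ)/ma-def2-SVP (with p functions on hydrogen) in a conductor-like polarizable continuum model of water was 4.6 kcal/mol too high.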